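In `Fc1ccccc1[C:5]#[N+:8][CH2-:3].CC[C:4](C(F)(F)F)=[O:9]>>CC[C@:4]1(C(F)(F)F)[C:5](c2ccccc2F)=[N:8][CH2:3][O:9]1`, which bonds have to be made and which broken, between which labelled atoms, and what stands at those atoms?

The step drawn here, read from left to right, is a 1,3-dipolar cycloaddition of a nitrile ylide to a carbonyl group.

Two bonds have to be made, C5-C4 and C3-O9, and each joins an atom of one reactant to an atom of the other. No pair of bonded atoms is separated in the drawing. C4-O9 drops to a single bond, and the link between C5 and N8, a triple bond in the ylide, is a double bond in the product.

One reactant, `[CH2-:3][N+:8]#[C:5]c1ccccc1F`, is the nitrile ylide. Its C5 carries an aryl ring with a fluorine atom at the ortho position, N8 bears a formal positive charge, and C3 is a methylene end with a formal negative charge. The other reactant, `CC[C:4](=[O:9])C(F)(F)F`, is a ketone: its carbonyl carbon C4 carries an ethyl group and a trifluoromethyl group, and O9 is the carbonyl oxygen.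

The product, `CC[C@@:4]1(C(F)(F)F)[O:9][CH2:3][N:8]=[C:5]1c1ccccc1F`, has no formal charges and contains a five-membered ring made up of C4, C5, N8, C3 and O9. In that ring, C3 is a methylene group between N8 and O9, and C5 is an imine carbon that carries the fluorinated aryl ring. C4 now bears four different groups, namely O9, C5, the ethyl group and the trifluoromethyl group, and it is drawn as a stereocentre with one configuration.

The two levels differ in how the energy is computed, not in the structures: the geometries are those of B3LYP-D3(BJ)/def2-SVP; by reaction energy is meant the difference between the separate, relaxed molecules of the two sides; the comparison is of electronic energies in the gas phase.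

This step's reaction energy reads -58.1 kcal/mol at B3LYP-D3(BJ)/def2-SVP and -63.0 kcal/mol at ωB97M-V/def2-TZVP; that is a shift of -4.9 kcal/mol.

Within the class, over 66 counted steps, the same change of level shifts the reaction energy by -5.9 kcal/mol in the median, by -6.5 kcal/mol to -4.6 kcal/mol in eight of ten; this step, one of those counted, lies inside that span.

With a further step of this class in hand, the class's rule gives that step's reaction energy at ωB97M-V/def2-TZVP as the one at B3LYP-D3(BJ)/def2-SVP less 5.9 kcal/mol, allowing 1.3 kcal/mol, as far as that span reaches from the median; the margin tells how well the one level can stand in for the other in this class, not how accurate either is.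

This step by the rule: -58.1 kcal/mol less 5.9 kcal/mol comes to -64.0 kcal/mol; the value computed at ωB97M-V/def2-TZVP is -63.0 kcal/mol, a gap of 1.0 kcal/mol, inside the margin; the rule aside, 4.9 kcal/mol separates the value at B3LYP-D3(BJ)/def2-SVP from the value at ωB97M-V/def2-TZVP.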